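Look at the drawn structures before anything else. The reactant is `C/[C:7](N)=[CH:6]/[CH:4]=[C:9](N)N`, an open chain of four reacting carbons. C7 carries a methyl group and an amino group. C9 carries two amino groups. Between them sit C6 and C4, each with one hydrogen. The product is `C[C@@:7]1(N)[C:9](N)(N)[CH:4]=[CH:6]1`, a ring of four carbons.

Which bonds have to change? The new bond C9-C7 forms and closes the ring. C9-C4 drops to a single bond. C7-C6 drops to a single bond. C4-C6 rises to a double bond. The four reacting atoms are also the four atoms of the ring in the transition state.

What would you expect from the structures alone? A forecaster who saw no number reasoned as follows. The forecaster pictured a four-electron ring closure that should pass through a single cyclic transition state with no intermediate. The forecaster argued that the lone pairs on nitrogen are conjugated with the chain in the open form, and that ring closure would take this conjugation away. It reasoned that both chain ends would have to become carbons with four single bonds inside a small ring, so the step should cost energy. The forecaster inferred that the transition state should therefore look like the product. The forecaster held that the parent ring closure already asks for a large barrier, and it expected the substituents to add to that.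

Now walk along the path with me. You need two conventions in hand. On energies, what follows is electronic energy at B3LYP-D3(BJ)/def2-SVP in the gas phase wherever nothing else is named, with each barrier counted from the minimum at the reactant end of the path. On bonding, the bond orders are of Wiberg's kind, in the IAO basis.

Where do the two chain ends stand when the bonds start to change? Keep your eye on the distance between C9 and C7: 3% into the stretch of the path in which the bonds change, the electronic energy at B3LYP-D3(BJ)/def2-SVP in the gas phase stands at 42.0 kcal/mol above the minimum at the reactant end of the path; C9-C7 is 2.56 Å long (bond order 0.09).

How high is the top? The calculation gives a barrier of 54.7 kcal/mol in electronic energy above the minimum at the reactant end of the path at B3LYP-D3(BJ)/def2-SVP in the gas phase. Beside it, on the same geometries, the calculation gives a barrier of 55.9 kcal/mol in electronic energy above the minimum at the reactant end of the path at ωB97M-V/def2-TZVP//B3LYP-D3(BJ)/def2-SVP in the gas phase. On the height, the blind forecast of 43.0 kcal/mol for the barrier in electronic energy above the minimum at the reactant end of the path at B3LYP-D3(BJ)/def2-SVP in the gas phase came out 11.7 kcal/mol too low.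

Where on the path does that top lie? According to the calculation, the transition state comes at 46% of the stretch of the path in which the bonds change. The ring-closing bond gives you a second marker, for which the calculation finds that C9-C7 reaches half of its change at 50% of that stretch. On the position, the blind forecast that the transition state would be late does not hold: judged by how far the bond changes have come, the transition state is central.

Now go on past the top, toward the ring. Look again at the same pair of carbons, and at the energy that goes with them. By the calculation, 95% into the stretch of the path in which the bonds change, the electronic energy at B3LYP-D3(BJ)/def2-SVP in the gas phase stands at 37.3 kcal/mol above the minimum at the reactant end of the path; C9-C7 is 1.78 Å long (bond order 0.80).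

One question is left. Do the four bond changes come in a single sweep, or is there a pause somewhere along the way? On the shape of the path, the blind forecast that the path would run in one stage holds: along the path the bonds change in one stage.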